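What barrier does this step have at each level of theory when one set of optimised structures serves them all, and by how much does each level differ from the level of the geometry?

The ring of atoms in which the bonds change holds five atoms at the saddle point of this reaction: `C=CC[N:7]=[N+:8]=[N-:9].Fc1cccc([C:6]#[CH:1])c1>>C=CC[n:7]1[n:8][n:9][c:6](-c2cccc(F)c2)[cH:1]1`. These five are the three azide nitrogens N7, N8 and N9 and the two alkyne carbons C6 and C1. As drawn, from left to right, this step is a 1,3-dipolar cycloaddition of an azide to an alkyne. The drawn structures say what must happen. N7 carries the allyl group, N9 is the terminal nitrogen of the azide, C1 bears the hydrogen of the alkyne and C6 bears the fluorophenyl ring. Two bonds form, N7-C1 and N9-C6, and the product is a triazole with the allyl group on N7 and the fluorophenyl ring on C6.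

The saddle point and the minima on both sides were optimised at B3LYP-D3(BJ)/def2-SVP in the gas phase. Every other level here is a single point on those structures. Three questions stay open. How high is the barrier at each level? What does each level give for the energy of the whole reaction? And how far does each barrier lie from the one at the geometry's own level?

Energies are given in electronic energy at B3LYP-D3(BJ)/def2-SVP in the gas phase, unless something else is named, and a barrier is counted from the separated molecules. For the level of the geometry, the calculation arrives at a 14.1 kcal/mol barrier above the separated molecules, in electronic energy at B3LYP-D3(BJ)/def2-SVP in the gas phase. The names of the other levels suggest an order. One keeps the stem of the geometry's own name and has a basis set of another name; the other three share one basis set and differ in functional. The level with the shared stem yields a 20.1 kcal/mol barrier above the separated molecules, in electronic energy at B3LYP/6-31G(d)//B3LYP-D3(BJ)/def2-SVP in the gas phase. The three with the shared basis set open with a 17.5 kcal/mol barrier above the separated molecules, in electronic energy at PBE0-D3(BJ)/def2-TZVP//B3LYP-D3(BJ)/def2-SVP in the gas phase. Next in that group comes a 20.0 kcal/mol barrier above the separated molecules, in electronic energy at ωB97M-V/def2-TZVP//B3LYP-D3(BJ)/def2-SVP in the gas phase. The group closes with a 22.4 kcal/mol barrier above the separated molecules, in electronic energy at ωB97X-D/def2-TZVP//B3LYP-D3(BJ)/def2-SVP in the gas phase.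

Now the energy of the whole reaction. The level of the geometry has a reaction energy of -76.4 kcal/mol between the separate, relaxed molecules of the two sides, in electronic energy at B3LYP-D3(BJ)/def2-SVP in the gas phase. The level with the shared stem has a reaction energy of -71.6 kcal/mol between the separate, relaxed molecules of the two sides, in electronic energy at B3LYP/6-31G(d)//B3LYP-D3(BJ)/def2-SVP in the gas phase. The group with the shared basis set opens with a reaction energy of -79.2 kcal/mol between the separate, relaxed molecules of the two sides, in electronic energy at PBE0-D3(BJ)/def2-TZVP//B3LYP-D3(BJ)/def2-SVP in the gas phase. Next in that group comes a reaction energy of -76.1 kcal/mol between the separate, relaxed molecules of the two sides, in electronic energy at ωB97M-V/def2-TZVP//B3LYP-D3(BJ)/def2-SVP in the gas phase. It closes with a reaction energy of -75.0 kcal/mol between the separate, relaxed molecules of the two sides, in electronic energy at ωB97X-D/def2-TZVP//B3LYP-D3(BJ)/def2-SVP in the gas phase.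

How far, then, does each barrier lie from the one at the geometry's own level? Taking the levels in the same order, from B3LYP-D3(BJ)/def2-SVP to B3LYP/6-31G(d)//B3LYP-D3(BJ)/def2-SVP the barrier, counted from the separated molecules, rises by 6.0 kcal/mol; both barriers are in electronic energy in the gas phase. For the opening level of the group with the shared basis set, from B3LYP-D3(BJ)/def2-SVP to PBE0-D3(BJ)/def2-TZVP//B3LYP-D3(BJ)/def2-SVP the barrier, counted from the separated molecules, rises by 3.4 kcal/mol; both barriers are in electronic energy in the gas phase. For the next one, from B3LYP-D3(BJ)/def2-SVP to ωB97M-V/def2-TZVP//B3LYP-D3(BJ)/def2-SVP the barrier, counted from the separated molecules, rises by 5.9 kcal/mol; both barriers are in electronic energy in the gas phase. For the closing one, from B3LYP-D3(BJ)/def2-SVP to ωB97X-D/def2-TZVP//B3LYP-D3(BJ)/def2-SVP the barrier, counted from the separated molecules, rises by 8.3 kcal/mol; both barriers are in electronic energy in the gas phase.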